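`O=[C:1]=[C:2](Cl)Cl.CC[C:6]#[C:3]C1CCC1`

Both reactions start from the same reactant, `O=[C:1]=[C:2](Cl)Cl`, in which C1 carries the oxygen and C2 carries two chlorine atoms. Both pair it with an alkyne whose triple bond runs between C6 and C3, and in both C6 bears an ethyl group. The bonds drawn as new are also shared, as the cyclobutyl reaction shows: `O=[C:1]=[C:2](Cl)Cl.CC[C:6]#[C:3]C1CCC1>>CC[C:6]1=[C:3](C2CCC2)[C:2](Cl)(Cl)[C:1]1=O`. C2-C3 forms and C1-C6 forms, while C2-C1 drops to a single bond. As drawn, C6-C3 is triple in the alkyne and double in the product. Each product is a four-membered ring ketone.

One thing differs, the group on C3. In `CC[C:6]#[C:3]C1CCC1` it is a cyclobutyl group, joined through a ring carbon, and in `CC[C:6]#[C:3]Cl` it is a chlorine atom, which gives the chloro member. C3 is itself one end of the new C2-C3 bond: the change sits on an atom that gains a bond, and C6, the other end of the alkyne, lies next to it.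

What does this exchange do to the barrier? Which of the new bonds differs between the two transition states, and does the far end of the path differ as well? Throughout, energies are given in electronic energy at ωB97M-V/def2-TZVP//B3LYP-D3(BJ)/def2-SVP in the gas phase and a barrier is counted from the complex of the two partners, unless something else is named. In the calculation, going from the chloro member to the cyclobutyl member lowers the barrier in electronic energy above the complex of the two partners at ωB97M-V/def2-TZVP//B3LYP-D3(BJ)/def2-SVP in the gas phase by 4.5 kcal/mol, from 19.8 kcal/mol to 15.3 kcal/mol.

For the transition states, by bond order is meant the Wiberg bond order in the IAO basis, at B3LYP-D3(BJ)/def2-SVP. The varied group stands on C3. The bond to ask about next is C2-C3, the one that ends at that atom. How far apart are its two carbons at each saddle point? In the optimised structures, C2-C3 at the transition state of the chloro member, 2.91 Å, is longer than that bond at the transition state of the cyclobutyl member, 2.85 Å.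

The other new bond, C1-C6, is one atom removed from the group, and it joins the carbon bearing the oxygen to the carbon bearing the ethyl group. What of this bond, and of the way the two bonds share the change? The two members are about the same in the C1-C6 distance, the mean share of their change in bond order that the two forming bonds have made and the synchronicity, all at the transition state. Within each member, the two new bonds can then be set against each other. At the transition state of the chloro member, C1-C6 is further along than C2-C3, and at the transition state of the cyclobutyl member, C1-C6 is further along than C2-C3. Placed on the path as a whole, the transition state is early in both members.

Beyond the saddle point, each path ends at its ring ketone. Side by side, the reaction energy in electronic energy between the minima at the two ends of the path at ωB97M-V/def2-TZVP//B3LYP-D3(BJ)/def2-SVP in the gas phase for the chloro member, -58.9 kcal/mol, is lower than that for the cyclobutyl member, -53.7 kcal/mol.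

How does the barrier in this pair stand with the C2-C3 distance at the transition state?

In this pair the lower barrier in electronic energy above the complex of the two partners at ωB97M-V/def2-TZVP//B3LYP-D3(BJ)/def2-SVP in the gas phase goes with the shorter C2-C3 distance at the transition state.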